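Read off the drawing, the reacting atoms in `C[N+:8](=[CH2:1])[N-:4]C(=O)C(F)(F)F.c1cc(C[C:2]#[CH:6])co1>>C[N:8]1[CH2:1][C:2](Cc2ccoc2)=[CH:6][N:4]1C(=O)C(F)(F)F` carry these groups: N8 a methyl, N4 a trifluoroacetyl group through its carbonyl carbon, C1 two hydrogens, C6 one hydrogen, and C2 a methylene that leads on to a furan ring at a ring carbon beta to the oxygen.

As drawn, from left to right, this step is a 1,3-dipolar cycloaddition of an azomethine imine to an alkyne.

The azomethine imine `[CH2:1]=[N+:8](C)[N-:4]C(=O)C(F)(F)F` is an open three-atom chain, C1, N8, N4. C1 is its carbon end, double-bonded to N8. N8 in the middle bears the formal positive charge. N4 at the other end bears the formal negative charge, and the carbonyl on it has three fluorines on the adjacent carbon. The alkyne `[CH:6]#[C:2]Cc1ccoc1` is terminal: C2 and C6 share the triple bond, with C6 at the open end of the chain.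

Two bonds form, and they join the ends of the three-atom chain to the two alkyne carbons. C1-C2 forms between the methylene end and the inner alkyne carbon. N4-C6 forms between the acylated nitrogen and the terminal alkyne carbon. C1-N8 drops to a single bond. C2-C6 drops to a double bond. What is new in the product, `C[N:8]1[CH2:1][C:2](Cc2ccoc2)=[CH:6][N:4]1C(=O)C(F)(F)F`, is a five-membered ring through C1, C2, C6, N4 and N8, with no formal charge left on N4 or N8.

The class here is one where two molecules meet at the saddle point; the barriers stand above the separated molecules, and B3LYP-D3(BJ)/def2-SVP supplied energies, geometries and harmonic frequencies, for ideal gases at 298.15 K, 1 atm each. Zero-point energy, thermal enthalpy and entropy all change on the way up; the first two changes, and minus the temperature times the third, make the electronic barrier a free energy of activation. This step's barrier is 5.1 kcal/mol in electronic energy and 19.6 kcal/mol in free energy: a correction of +14.5 kcal/mol. Taken alone the entropy term amounts to +13.8 kcal/mol; joining two freely moving molecules into one unit at the saddle point trades translation and rotation for vibration. In the 392 steps counted for this class the median correction is +13.9 kcal/mol, four in five from +12.7 kcal/mol to +15.4 kcal/mol; this step's correction lies inside that range. The electronic barrier of a further step, raised by 13.9 kcal/mol, estimates the barrier in free energy; the margin, 1.5 kcal/mol, was enough for at least four in five counted steps. Checked on this step itself: 19.0 kcal/mol from the rule, 19.6 kcal/mol from the calculation, a distance of 0.6 kcal/mol, inside the margin.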